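How high is the barrier in this reaction, and how long are its two changing bonds at the saddle point?

Let us begin where the forecaster began, with the drawn reaction alone: `c1n(Cc2ccccc2)c2c(n1)c(n[c:1](n2)[Cl:8])Nc1ccccc1.n1[n-:9]ccc1>>[Cl-:8].[n:9]1(-[c:1]2nc(Nc3ccccc3)c3ncn(Cc4ccccc4)c3n2)nccc1`. The forecaster thought that the bare pyrazolide would bind tightly to the substrate before anything else happened. It reasoned that the barrier would include the cost of giving up much of that attraction. The barrier should also include the cost of disturbing the pyrimidine ring.

The forecaster judged that the two ring nitrogens beside C1 should activate that carbon and could carry the negative charge. It expected the anilino group and the fused imidazole ring to feed electrons into the same ring, so that C1 would be less electrophilic. The forecaster judged the pyrazolide a delocalised, moderately strong nucleophile, but it thought that a bare anion would be reactive all the same. From these costs the forecaster inferred a figure for the barrier.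

For the geometry, the forecaster expected a single transition state or something close to it, since chloride and pyrazolide should both leave readily. It expected the forming C1-N9 bond to be well advanced and clearly longer than a normal single bond. It expected the Cl8-C1 bond to be moderately stretched, since the ring should absorb much of the charge at that point.

Now we can turn to the calculation.

The drawing shows an attack by an anion at an aromatic carbon that carries a halogen.

The origin of both geometries and energies is a neural network potential named OrbMol v2.

For everything that comes next, the zero is the complex of the two partners, in gas-phase free energy (1 atm, 298 K, low modes after Grimme), unless said otherwise.

So, to your first question: the calculation arrives at a barrier of 23.5 kcal/mol. The blind forecast of 17.0 kcal/mol for the barrier came out 6.5 kcal/mol too low. For the step as a whole, there is a -21.6 kcal/mol reaction energy, between the two end minima, the products lying together as one complex. One initial conformer underlies the barrier.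

Your second question concerns the two bonds, so take the new one, C1-N9. The product has C1-N9 measuring 1.42 Å at the path's product end. The optimised transition state has a C1-N9 separation of 2.03 Å at the saddle. The guess of 1.90 Å for C1-N9 was 0.13 Å too short.

Bond orders (Wiberg) and charges were computed with GFN2-xTB. In those terms, the same structure has C1-N9 with a bond order of 0.35 at the transition state, beside Cl8-C1 with a bond order of 0.92. Looking at the two partners, the substrate has taken up charge at the transition state, and the pyrazolide has given up charge at the transition state.

The other bond is Cl8-C1. The reactant has Cl8-C1 of length 1.75 Å at the reactant end, and the saddle point has Cl8-C1 of length 1.77 Å at the saddle. The guess of 2.05 Å for Cl8-C1 was 0.28 Å too long. The potential approximates ωB97M-V in def2-TZVPD. To match DFT on like steps, the energy of the saddle point was lowered by three tenths of a kcal/mol.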